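Which of these numbers is the barrier of this step, when I keep seeing several for one saddle point?

Take the drawing as the place to begin: `CC[C:2]1=[CH:3][CH:7]=[CH:9][C@@:8]1(C)[CH:1]=O>>CC[C@:2]1([CH:1]=O)[CH:3]=[CH:7][CH:9]=[C:8]1C`. The molecule is built on a ring of five carbon atoms. On the left, C8 carries a methyl group and the formyl group, whose carbon is C1. Its ring neighbour C2 carries an ethyl group, and C3, C7 and C9 each carry one hydrogen. On the right, C2 holds both the ethyl group and the formyl group, and C8 keeps its methyl group. The bond C1-C8 breaks and C1-C2 forms. In the ring as drawn, C2-C3 and C7-C9 each drop to a single bond, while C8-C9 and C3-C7 each rise to a double bond. As drawn, from left to right, this step is a [1,5]-sigmatropic shift of an acyl group around a cyclopentadiene ring.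

Three questions are open for this one step. How high is its saddle point? Does that height change with the kind of energy we quote? From which point on the path do we start counting?

We need a convention before any energy: unless the sentence names something else, read every energy as electronic energy at ωB97M-V/def2-TZVP on geometries from B3LYP-D3(BJ)/def2-SVP in the gas phase and every barrier as measured from the reactant at its lowest located minimum. On that footing, the move of the formyl group from C8 to C2 has a barrier of 14.0 kcal/mol above the reactant at its lowest located minimum, in electronic energy at ωB97M-V/def2-TZVP//B3LYP-D3(BJ)/def2-SVP in the gas phase.

Now walk through the kinds of energy one at a time, keeping the same saddle point in view. Zero-point energy is the next stop, and there the step has a barrier of 13.1 kcal/mol above the reactant at its lowest located minimum, in electronic energy with zero-point energy at ωB97M-V/def2-TZVP//B3LYP-D3(BJ)/def2-SVP in the gas phase. At B3LYP-D3(BJ)/def2-SVP in the gas phase, electronic energy with zero-point energy in place of electronic energy moves the barrier, counted from the reactant at its lowest located minimum, by 0.9 kcal/mol: the two values count as about the same.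

Enthalpy comes next, with a barrier of 12.8 kcal/mol above the reactant at its lowest located minimum, in enthalpy at ωB97M-V/def2-TZVP//B3LYP-D3(BJ)/def2-SVP in the gas phase. At B3LYP-D3(BJ)/def2-SVP in the gas phase, enthalpy in place of electronic energy lowers the barrier, counted from the reactant at its lowest located minimum, by 1.2 kcal/mol.

Free energy is the next kind, and the calculation places the step at a barrier of 13.8 kcal/mol above the reactant at its lowest located minimum, in free energy (harmonic, 1 atm) at ωB97M-V/def2-TZVP//B3LYP-D3(BJ)/def2-SVP in the gas phase. Giving the low modes their own treatment brings us to a barrier of 13.6 kcal/mol above the reactant at its lowest located minimum, in free energy (low modes after Grimme, 1 atm) at ωB97M-V/def2-TZVP//B3LYP-D3(BJ)/def2-SVP in the gas phase. At B3LYP-D3(BJ)/def2-SVP in the gas phase, free energy (low modes after Grimme, 1 atm) in place of electronic energy moves the barrier, counted from the reactant at its lowest located minimum, by 0.4 kcal/mol: the two values count as about the same.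

One choice remains among the kinds of energy. A standard state is the fixed reference concentration of a dissolved substance, or pressure of a gas, at which its free energy is quoted. With that reference changed, the harmonic treatment has a barrier of 13.8 kcal/mol above the reactant at its lowest located minimum, in free energy (harmonic, 1 M) at ωB97M-V/def2-TZVP//B3LYP-D3(BJ)/def2-SVP in the gas phase. The treatment of the low modes has a barrier of 13.6 kcal/mol above the reactant at its lowest located minimum, in free energy (low modes after Grimme, 1 M) at ωB97M-V/def2-TZVP//B3LYP-D3(BJ)/def2-SVP in the gas phase.

Then there is the starting point of the count. So far we have counted from the reactant at its lowest located minimum. The minimum at the reactant end of the path is a starting point of its own. Counted from there, the step has a barrier of 14.1 kcal/mol above the minimum at the reactant end of the path, in electronic energy at ωB97M-V/def2-TZVP//B3LYP-D3(BJ)/def2-SVP in the gas phase.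

Last, look at where the step leads. The step has a reaction energy that comes to 0.3 kcal/mol between the minima at the two ends of the path, in electronic energy at ωB97M-V/def2-TZVP//B3LYP-D3(BJ)/def2-SVP in the gas phase. The geometry level gives a reaction energy that comes to 0.0 kcal/mol between the minima at the two ends of the path, in electronic energy at B3LYP-D3(BJ)/def2-SVP in the gas phase.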